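`N[n:7]1[cH:5][cH:9]o[c:6]1=O`

Start with the ring and see what sits where. N7 carries the amino group and is bonded to C5 and C6. C6 bears the carbonyl oxygen and stands between N7 and the ring oxygen, while C9 links C5 to that same ring oxygen. Here is the reaction as drawn: `N[n:7]1[cH:5][cH:9]o[c:6]1=O>>N/[N:7]=[CH:5]/[CH:9]1O[C:6]1=O`.

What changes? C6-C9 forms and N7-C6 breaks. N7-C5 rises to a double bond and C9-C5 drops to a single bond. You can read the result off the drawing: the five-membered ring is gone, and C6, C9 and the ring oxygen make up a three-membered ring.

So what would you expect from these structures alone? The forecaster reasoned that the flat ring and its well-stabilised carbonyl would be traded for a three-membered ring with a poorly stabilised carbonyl, so that the step should be steeply uphill. A step of that kind should have a late transition state, with C6-C9 nearly formed and N7-C6 nearly gone. The forecaster reasoned that cleavage of N7-C6 would let C6 pivot toward C9, so that N7-C6 should change before C6-C9. It expected both bonds to change in one passage over a single barrier. The forecaster thought that the poor geometry for a shift across a ring would weigh on the barrier, and it guessed a value from that.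

Now you follow the path, and you need two conventions for it. For the energies, unless something else is named, an energy here is an electronic energy at B3LYP-D3(BJ)/def2-SVP in the gas phase, and a barrier is counted from the minimum at the reactant end of the path. For the bonds, bond orders are Wiberg bond orders in the IAO basis.

Keep your eye on C6 and its two partners, C9 and N7. 25% into the stretch of the path in which the bonds change, the electronic energy at B3LYP-D3(BJ)/def2-SVP in the gas phase stands at 46.4 kcal/mol above the minimum at the reactant end of the path; C6-C9 is 2.14 Å long (bond order 0.02), N7-C6 is 1.69 Å long (0.78).

Where does the transition state lie? The transition state lies at 66% of the stretch of the path in which the bonds change.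

How high is that saddle point? The calculation gives a barrier of 79.6 kcal/mol in electronic energy above the minimum at the reactant end of the path at B3LYP-D3(BJ)/def2-SVP in the gas phase. Beside it stands a barrier of 80.6 kcal/mol in electronic energy above the minimum at the reactant end of the path at ωB97M-V/def2-TZVP//B3LYP-D3(BJ)/def2-SVP in the gas phase. The blind forecast of 55.0 kcal/mol for the barrier in electronic energy above the minimum at the reactant end of the path at B3LYP-D3(BJ)/def2-SVP in the gas phase was 24.6 kcal/mol too low.

On where the saddle point sits, the blind forecast that the transition state would be late does not hold: judged by how far the bond changes have come, the transition state is central. The forecast that the path would run in one stage holds: the path has a single stage.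

How do N7-C6 and C6-C9 stand against each other at the saddle point? At the transition state, C6-C9 is less advanced than N7-C6.

Now the sequence. The blind forecast that N7-C6 would change before C6-C9 along the path has the numbers leaning in its favour: they put N7-C6 ahead, though not by enough on every measure for a firm call.

Stay with C6-C9 and N7-C6 once more, on the far side of the saddle point. 74% into the stretch of the path in which the bonds change, the electronic energy at B3LYP-D3(BJ)/def2-SVP in the gas phase stands at 76.8 kcal/mol above the minimum at the reactant end of the path; C6-C9 is 1.74 Å long (bond order 0.58), N7-C6 is 2.07 Å long (0.26).

At 74% of that stretch the path is not yet at its end: the energy there lies 39.3 kcal/mol above the minimum at the product end of the path. The step as a whole carries a reaction energy in electronic energy between the minima at the two ends of the path at B3LYP-D3(BJ)/def2-SVP in the gas phase that comes to 37.5 kcal/mol.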